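For the reaction of `C=[N+]([O-])c1ccccc1` with `C#CCO`, how high is the barrier, and where on the path does the transition state lie?

Let us take it slowly and start at the reactant end of the path, with the two molecules as drawn and labelled: `c1ccc([N+:2](=[CH2:5])[O-:6])cc1.OC[C:7]#[CH:4]>>OC[C:7]1=[CH:4][O:6][N:2](c2ccccc2)[CH2:5]1`. In the nitrone, N2 carries a phenyl ring and a formal positive charge. It is double-bonded to the methylene carbon C5 and single-bonded to O6, which carries a formal negative charge. In the alkyne, C7 and C4 are joined by a triple bond. C7 bears the hydroxymethyl group and C4 bears a hydrogen.

Now compare the two sides of the arrow, because much can be read off the drawings alone. Two bonds form, C5-C7 and O6-C4. The drawn product has a ring of five atoms: O6, N2, C5, C7 and C4. C5-N2 drops to a single bond. C7-C4 is triple on the left of the arrow and double on the right. N2 and O6 are still bonded to each other in the drawn product, and N2 keeps its phenyl ring there. C7 keeps its hydroxymethyl group, and C4 keeps its hydrogen. The formal charges of the nitrone are gone on the right. As drawn, from left to right, this step is a 1,3-dipolar cycloaddition of a nitrone to an alkyne.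

Your two questions are beyond what a drawing can tell us, and for them we need the calculation. Two conventions hold for everything that comes now. Energies are given in electronic energy at B3LYP-D3(BJ)/def2-SVP in the gas phase and a barrier is counted from the complex of the two partners, unless something else is named. Bond orders are Wiberg bond orders in the IAO basis.

Let us walk along the path. Look at the pairs C5 and C7, and O6 and C4: once 3% of the stretch of the path in which the bonds change lies behind, the electronic energy at B3LYP-D3(BJ)/def2-SVP in the gas phase has come to 5.9 kcal/mol above the complex of the two partners; C5-C7 measures 2.66 Å (bond order 0.06), O6-C4 measures 2.51 Å (0.07).

Where does the transition state lie? The transition state lies at 38% of the stretch of the path in which the bonds change.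

How high does it stand? The calculation gives a barrier of 12.7 kcal/mol at B3LYP-D3(BJ)/def2-SVP in the gas phase, in electronic energy, above the complex of the two partners. A second calculation on that geometry gives a barrier of 16.2 kcal/mol at ωB97M-V/def2-TZVP//B3LYP-D3(BJ)/def2-SVP in the gas phase, in electronic energy, above the complex of the two partners.

And how far have the two forming bonds come at that point? Early or late is judged here by the bond orders: on average the two forming bonds have come 30% of their way at the transition state (early under 40%, late over 60%), which makes it early; the place on the way, in per cent of the stretch, is a second measure. The path has a single stage.

Now take C5-C7 and O6-C4 once more: once 100% of the stretch of the path in which the bonds change lies behind, the electronic energy at B3LYP-D3(BJ)/def2-SVP in the gas phase has come to 38.9 kcal/mol below the complex of the two partners; C5-C7 measures 1.53 Å (bond order 0.97), O6-C4 measures 1.44 Å (1.00). Note that the point at 100% of that stretch is not the path's end: its energy stands 7.9 kcal/mol above the minimum at the product end of the path. For the whole step the calculation finds a reaction energy of -46.8 kcal/mol at B3LYP-D3(BJ)/def2-SVP in the gas phase, in electronic energy, between the minima at the two ends of the path.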